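As drawn, `C[C:8]1(C)C[O:9]1` is a three-membered ring of two carbons and one oxygen. Its carbon C8 carries two methyl groups and is bonded to the ring oxygen O9, while the other ring carbon is a methylene group. The partner `C[O-:7]` bears its formal negative charge on O7. In the step `C[O-:7].C[C:8]1(C)C[O:9]1>>C[O:7][C:8](C)(C)C[O-:9]` the bond O7-C8 forms and the bond C8-O9 breaks, and the formal charge passes to O9 in `COC(C)(C)C[O-]`.

From the structures alone, the forecaster reasoned that the incoming oxygen would have to pass two methyl groups on its way to the tertiary carbon. It reasoned that these methyl groups would give back only a small stabilisation of developing positive character. The forecaster argued that opening the small ring should ease the lengthening of the ring bond, and that a polar medium would favour the small separated anion over the transition state. For the reaction energy, the forecaster reasoned that one carbon-oxygen bond would be exchanged for another, so that release of the ring's stored energy should be the main term. It thought that this gain would be offset in part by the better solvation expected for the small starting anion.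

A convention is needed at this point: energies are given in electronic energy at ωB97M-V/def2-TZVP//B3LYP-D3(BJ)/ma-def2-SVP (with p functions on hydrogen) in a conductor-like polarizable continuum model of methanol, unless something else is named, and a barrier is counted from the separated molecules; the geometries were optimised in that medium too. For this saddle point the calculation finds a 16.2 kcal/mol barrier in electronic energy above the separated molecules at ωB97M-V/def2-TZVP//B3LYP-D3(BJ)/ma-def2-SVP (with p functions on hydrogen) in a conductor-like polarizable continuum model of methanol. On the height of the climb, the blind forecast of 19.0 kcal/mol for the barrier in electronic energy above the separated molecules at ωB97M-V/def2-TZVP//B3LYP-D3(BJ)/ma-def2-SVP (with p functions on hydrogen) in a conductor-like polarizable continuum model of methanol came out 2.8 kcal/mol too high. The two sides of the step are separated by a reaction energy in electronic energy between the separate, relaxed molecules of the two sides at ωB97M-V/def2-TZVP//B3LYP-D3(BJ)/ma-def2-SVP (with p functions on hydrogen) in a conductor-like polarizable continuum model of methanol that comes to -26.0 kcal/mol. The blind forecast of -16.0 kcal/mol for the reaction energy in electronic energy between the separate, relaxed molecules of the two sides at ωB97M-V/def2-TZVP//B3LYP-D3(BJ)/ma-def2-SVP (with p functions on hydrogen) in a conductor-like polarizable continuum model of methanol came out 10.0 kcal/mol too high.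

The starting point of the count is the next matter. With the other zero, the same saddle point has a 19.8 kcal/mol barrier in electronic energy above the complex of the two partners at ωB97M-V/def2-TZVP//B3LYP-D3(BJ)/ma-def2-SVP (with p functions on hydrogen) in a conductor-like polarizable continuum model of methanol. At the geometry's own level, counted from the complex of the two partners the barrier in electronic energy at B3LYP-D3(BJ)/ma-def2-SVP (with p functions on hydrogen) in a conductor-like polarizable continuum model of methanol is 2.2 kcal/mol higher than counted from the separated molecules. One caution: in a basis of this size each partner borrows the other's basis functions once the two are close, which lowers the complex and the transition state by a few kcal/mol against the separated molecules (basis-set superposition).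

Turning to the level of theory, on the geometries optimised at B3LYP-D3(BJ)/ma-def2-SVP (with p functions on hydrogen), the saddle point's and those of the minima on both sides, the barrier in electronic energy above the separated molecules in a conductor-like polarizable continuum model of methanol comes to 15.4 kcal/mol at B3LYP-D3(BJ)/ma-def2-SVP (with p functions on hydrogen), 12.9 kcal/mol at B3LYP-D3(BJ)/def2-TZVP, 16.5 kcal/mol at PBE0-D3(BJ)/def2-TZVP and 16.2 kcal/mol at ωB97M-V/def2-TZVP.

The medium comes last, in three continuum models. For the first, going from the gas phase to a conductor-like polarizable continuum model of dichloromethane at B3LYP-D3(BJ)/ma-def2-SVP (with p functions on hydrogen), both on the geometries optimised in a conductor-like polarizable continuum model of methanol, in electronic energy, raises the barrier, counted from the separated molecules, by 18.0 kcal/mol. In the medium of the geometries, going from the gas phase to a conductor-like polarizable continuum model of methanol at B3LYP-D3(BJ)/ma-def2-SVP (with p functions on hydrogen), both on the geometries optimised in a conductor-like polarizable continuum model of methanol, in electronic energy, raises the barrier, counted from the separated molecules, by 19.8 kcal/mol. Finally, going from the gas phase to a conductor-like polarizable continuum model of water at B3LYP-D3(BJ)/ma-def2-SVP (with p functions on hydrogen), both on the geometries optimised in a conductor-like polarizable continuum model of methanol, in electronic energy, raises the barrier, counted from the separated molecules, by 20.1 kcal/mol.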